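`CCC(=O)[C@H:2]1[C:3](=O)[O:7][C:5]1=C(C)C`

The reactant is a lactone with a four-membered ring, and two of its ring carbons bear groups outside the ring. C2 bears a propanoyl group and one hydrogen, C5 carries an exocyclic double bond to a carbon with two methyl groups, C3 is the lactone carbonyl carbon, and O7 is the ring oxygen. The step as drawn is `CCC(=O)[C@H:2]1[C:3](=O)[O:7][C:5]1=C(C)C>>CCC(=O)[CH:2]=[C:3]=O.CC(C)=[C:5]=[O:7]`. As drawn, from left to right, this step is a [2+2] cycloreversion of a 4-alkylidene beta-lactone to two ketenes. One molecule stands on the left, `CCC(=O)[C@H:2]1[C:3](=O)[O:7][C:5]1=C(C)C`, and two stand on the right. One product, `CCC(=O)[CH:2]=[C:3]=O`, is the ketene that carries the propanoyl group on its terminal carbon C2, with C3 as its central carbon. The other, `CC(C)=[C:5]=[O:7]`, is the ketene with two methyl groups on its terminal carbon, with C5 as its central carbon and O7 as its oxygen. Two bonds break: C2-C5 and C3-O7. The product side has no bond between atoms that are unconnected in the reactant. Instead, two of the ring's single bonds persist with a new order: C2-C3 rises to a double bond, and O7-C5 rises to a double bond. C2 is a stereocentre in the reactant and is trigonal in the product, which has no stereocentre. The geometries, the harmonic frequencies and the energies all come from one level, B3LYP-D3(BJ)/def2-SVP in the gas phase; each reaction energy is the difference between the separate, relaxed molecules of the two sides: what the product side has, less what the reactant side has; in this class one molecule becomes two; free energies are for ideal gases at 298.15 K, each species at 1 atm. The electronic reaction energy of this step, 25.8 kcal/mol, becomes 9.3 kcal/mol in free energy: the correction amounts to -16.5 kcal/mol. -13.8 kcal/mol is the entropy term by itself: splitting one molecule into two trades vibration for translation and rotation; the rest of the correction, -2.7 kcal/mol, is zero-point energy and thermal enthalpy. Whatever the class, over 8,144 computed steps in which one molecule becomes two, the largest with 24 non-hydrogen atoms, -15.1 kcal/mol is the median correction, and from -17.1 kcal/mol to -13.3 kcal/mol lie four in five; so a step of no known class is estimated by its electronic reaction energy less 15.1 kcal/mol, with 2.0 kcal/mol as the margin. That margin comes from the steps counted, most of which lose a small molecule, and does not hold for every class: many steps that split a molecule take off about 18 kcal/mol. In this one class 54 steps are counted: median correction -17.2 kcal/mol, four fifths of them between -17.7 kcal/mol and -16.9 kcal/mol; this step's own correction lies over that range. The reaction energy in free energy of a further step of this class is estimated by its electronic reaction energy less 17.2 kcal/mol, the margin being 0.5 kcal/mol (how far that range reaches from its median); what the margin covers is the correction's spread, not the error of a reaction energy. Worked on this step, the rule by the count of molecules gives 10.7 kcal/mol; computed: 9.3 kcal/mol; 1.4 kcal/mol apart, inside the count's margin of 2.0 kcal/mol. With the class's median instead, 25.8 kcal/mol less 17.2 kcal/mol makes 8.6 kcal/mol, 0.7 kcal/mol away from the computed 9.3 kcal/mol, outside the class's margin of 0.5 kcal/mol; the nearer estimate is the class's.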